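Which bonds change in `C[C@H:6]([C:4](CC#N)=[O:9])[Si:7](C)(C)C>>C/[CH:6]=[C:4](\CC#N)[O:9][Si:7](C)(C)C`, and what stands on each side of the arrow?

Si7-O9 has to form and Si7-C6 has to break. The step drawn here, read from left to right, is a 1,3-shift of a silyl group from carbon to oxygen.

Let us take the two sides in turn; they are isomers. On the left stands `C[C@H:6]([C:4](=[O:9])CC#N)[Si:7](C)(C)C`, a ketone. Its carbonyl carbon C4 is double-bonded to O9 and carries a cyanomethyl group, and its third partner is C6. C6 has four different partners: C4, a methyl group, one hydrogen and Si7. The drawing fixes its configuration, and C6 is a stereocentre here. Si7 belongs to a trimethylsilyl group, with its three methyl groups on silicon.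

On the right stands `C/[CH:6]=[C:4](\CC#N)[O:9][Si:7](C)(C)C`, a silyl enol ether. Si7 passes from C6 to O9, and O9 now links C4 to Si7. C4-O9 drops to a single bond. C6-C4 rises to a double bond. C6 now carries the methyl group and its hydrogen as its two other partners, and it is a stereocentre no longer. C4 carries the cyanomethyl group and O9. The new double bond is drawn with the methyl group and the cyanomethyl group cis to each other.

A reaction energy is the difference between the reactant and the product, each at its lowest located minimum; electronic energies in the gas phase are used throughout; both levels are run on one set of geometries, from B3LYP-D3(BJ)/def2-SVP. From M06-2X/def2-TZVP to ωB97M-V/def2-TZVP this step's reaction energy goes from -13.3 kcal/mol to -11.0 kcal/mol; that is a shift of +2.3 kcal/mol. For this class (203 counted steps), shifts run from +2.5 kcal/mol to +3.4 kcal/mol in eight cases of ten, with a median of +2.9 kcal/mol; among those counted, this step lies under that span. With a further step of this class in hand, the class's rule gives that step's reaction energy at ωB97M-V/def2-TZVP as the one at M06-2X/def2-TZVP plus 2.9 kcal/mol; 0.5 kcal/mol is the margin (how far that span reaches from its median); that margin is on the change of level alone. This step by the rule: -13.3 kcal/mol plus 2.9 kcal/mol comes to -10.4 kcal/mol; at ωB97M-V/def2-TZVP the calculation gives -11.0 kcal/mol; the two values lie 0.6 kcal/mol apart, outside the margin.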